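On seeing the structures, the forecaster thought at once of the small ring in which the change has to take place. The reactant `COCCC=O` carries an aldehyde group at one terminus of its chain and a methoxy group at the other, and the product `O[C@H]1CCOC1` is a five-membered ring with one oxygen atom in it and a hydroxyl group on a ring carbon. Read with the labels, as `C(C[CH:5]=[O:7])O[CH3:8]>>C1C[C@H:5]([OH:7])[CH2:8]O1`, the step needs four things. C8-H8 breaks, O7-H8 forms, C5-C8 forms and closes the ring, and O7-C5 drops to a single bond. The reacting atoms C5, C8, H8 and O7 make up a ring of four atoms at the transition state.

The forecaster reasoned that moving a hydrogen atom inside such a four-centre array would be awkward in geometry and unfavourable electronically, so that the barrier should be of the kind expected for thermal four-centre hydrogen shifts. It thought that the ether oxygen next to C8 would ease the departure of H8, and that O7 would accept the hydrogen readily. The forecaster judged that these helps would change the barrier only slightly. The forecaster argued that the bonds given up and the bonds gained should about balance in energy, and from that balance it inferred that the transition state would be central. The forecaster pictured H8 roughly between C8 and O7, with the breaking bond stretched and the forming bond to oxygen expected to be the closer contact of the two.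

What the calculation gives can be set beside this, geometry before energy. In the reactant the calculation gives a C8-H8 distance of 1.10 Å in the reactant as the data set optimised it. At the saddle point it places C8-H8 at 1.40 Å and O7-H8 at 1.34 Å and C5-C8 at 1.96 Å at the transition state. The product, for its part, shows an O7-H8 distance of 0.96 Å in the product as the data set optimised it and a C5-C8 distance of 1.52 Å.

Distances alone do not say how much of each bond is there, and for that question a convention is needed: the bond orders are of Wiberg's kind, in the IAO basis and the charges are IAO charges, at B3LYP-D3(BJ)/def2-SVP on the data set's geometries. The calculation finds C8-H8 with a bond order of 0.25 at the transition state and O7-H8 with a bond order of 0.23. For the ring-closing bond and the carbonyl bond it finds C5-C8 with a bond order of 0.43 and O7-C5 with a bond order of 1.14. On the two bonds that involve H8: C8-H8 stands at 73% of its change in bond order, and O7-H8 stands at 26% of its change in bond order. For the carbon-carbon bond, C5-C8 stands at 44% of its change in bond order. On the whole set: on average the three forming and breaking bonds stand at 48% of their change in bond order. The charges describe the migrating hydrogen and its acceptor. The calculation assigns H8 with a charge of 0.12 e in the reactant as the data set optimised it and O7 with a charge of -0.37 e. At the saddle point it assigns H8 with a charge of 0.38 e at the transition state and O7 with a charge of -0.64 e.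

The energies need their convention as well: barriers are counted from the reactant as the data set optimised it; unless something else is named they are given in electronic energy, in the gas phase, at ωB97X-D3/def2-TZVP. The data set of Grambow, Pattanaik and Green gives the geometries and the energies at ωB97X-D3/def2-TZVP; ours, on these geometries, are the bond orders, the charges and any energy named at B3LYP-D3(BJ)/def2-SVP; for the saddle point the set checked that the motion of the imaginary mode fits the bonds that change, and it reports no path followed down from it. The data set lists this step in the opposite direction: the side told here as the reactant is the one that it lists as the product, and the barrier told here is counted from the data set's own energies of the saddle point and of that side. For the height of the saddle point the calculation gives a barrier in electronic energy at ωB97X-D3/def2-TZVP in the gas phase (above the reactant as the data set optimised it) that comes to 76.8 kcal/mol. Between the two sides it gives a -9.7 kcal/mol reaction energy in electronic energy at ωB97X-D3/def2-TZVP in the gas phase (between the two sides as the data set optimised them). At this level the calculation puts the step further downhill than the near balance that was forecast. For the back reaction it gives an 86.5 kcal/mol reverse barrier in electronic energy at ωB97X-D3/def2-TZVP in the gas phase (above the product as the data set optimised it).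

The verdicts can now be taken item by item. On the barrier: the blind forecast of 55.0 kcal/mol for the barrier in electronic energy at ωB97X-D3/def2-TZVP in the gas phase (above the reactant as the data set optimised it) came out 21.8 kcal/mol too low. On the position of the transition state: the blind forecast that the transition state would be central holds: the transition state is central. On the breaking bond: the blind forecast of 1.35 Å for C8-H8 at the transition state came out 0.05 Å too short, which counts as a hit. On the bond to oxygen: the forecast of 1.25 Å for O7-H8 came out 0.09 Å too short, which counts as a hit.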